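`CC(C)[N:4]=[N+:6]=[N-:1].c1cc([C:2]#[CH:5])co1`

Let us write on the board what has to be made: N4-C5 and N1-C2 are the two bonds that form, and these are the ones we follow. Here is the step as drawn: `CC(C)[N:4]=[N+:6]=[N-:1].c1cc([C:2]#[CH:5])co1>>CC(C)[n:4]1[n:6][n:1][c:2](-c2ccoc2)[cH:5]1`. The step drawn here, read from left to right, is a 1,3-dipolar cycloaddition of an azide to an alkyne.

We read the left side with care. In the azide the chain runs N4, N6, N1, with the formal positive charge on N6 and the formal negative charge on N1, and N4 carries the isopropyl group. In the alkyne, C2 and C5 share the triple bond; C2 carries the furan ring and C5 carries the hydrogen. Now the right side. The product holds a five-membered ring. That ring runs from N4 to N6 to N1 to C2 to C5 and closes back on N4. So C5 with its hydrogen is tied to N4 with its isopropyl group, and C2 with its furan ring is tied to N1. As drawn on the left, N4-N6 and N6-N1 are double bonds and C5-C2 is a triple bond, and we keep all three in view.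

Two things are open for us: the place of the transition state on the path, and the order in which N4-C5 and N1-C2 change. We fix our terms. Here the level is B3LYP-D3(BJ)/def2-SVP in the gas phase, energies are told in electronic energy and a barrier is measured from the complex of the two partners, save where something else is named. Bond orders are Wiberg bond orders in the IAO basis.

We look at the pairs N4 and C5, and N1 and C2. 1% into the stretch of the path in which the bonds change, the electronic energy at B3LYP-D3(BJ)/def2-SVP in the gas phase stands at 13.0 kcal/mol above the complex of the two partners; N4-C5 is 2.43 Å long (bond order 0.08), N1-C2 is 2.60 Å long (0.06).

Where does the transition state lie? The transition state is reached at 30% of the stretch of the path in which the bonds change. Judged by how far the bond changes have come at the transition state, 22% on average (under 40% early, over 60% late), the transition state is early; the per cent of the stretch says where it lies on the way, which is another measure.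

How high is the climb to it? The calculation finds a 19.1 kcal/mol barrier at B3LYP-D3(BJ)/def2-SVP in the gas phase, in electronic energy, above the complex of the two partners. Next to it we write a 22.9 kcal/mol barrier at ωB97M-V/def2-TZVP//B3LYP-D3(BJ)/def2-SVP in the gas phase, in electronic energy, above the complex of the two partners.

Do N4-C5 and N1-C2 change together or one after the other? Along the path N4-C5 and N1-C2 change together.

Which of the two has come further at the transition state? N4-C5 and N1-C2 are about equally far along at the transition state.

And how far into the stretch does each of them reach the midpoint of its change? N4-C5 has made half of its change by 52% of the stretch of the path in which the bonds change, and N1-C2 has made half of its change by 56% of that stretch.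

Now we go to the atoms of the new ring: N4 and C5, N1 and C2. 100% into the stretch of the path in which the bonds change, the electronic energy at B3LYP-D3(BJ)/def2-SVP in the gas phase stands at 51.8 kcal/mol below the complex of the two partners; N4-C5 is 1.42 Å long (bond order 1.21), N1-C2 is 1.41 Å long (1.25). The path goes on beyond the point at 100% of that stretch: the energy there is still 17.6 kcal/mol above the minimum at the product end of the path. Across the step we have a -69.4 kcal/mol reaction energy at B3LYP-D3(BJ)/def2-SVP in the gas phase, in electronic energy, between the minima at the two ends of the path.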